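What happens in `[H]/N=[C:2](/[O:1]O)[CH:6]=[CH2:4]>>[H]/N=[C:2]1\[CH2:4][CH:6]1[O:1]O`, and how firm is the number for its barrier?

Start with the bonds: C2-C4 and C6-O1 have to be made, C2-O1 has to be broken, and C6-C4 drops to a single bond. The steps of one class all share one pattern of changing bonds between the same elements; in this step a carbon-carbon bond forms, a carbon-oxygen bond forms, a carbon-oxygen bond breaks and a carbon-carbon double bond becomes a single bond; the members are steps that start from one molecule, taken from a public data set and computed anew. Of a structure only the changing bonds, and which of them have an atom in common, decide on membership; 10 non-hydrogen atoms is the largest member's size.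

Now take the reactant as drawn. It is a small open-chain molecule of six non-hydrogen atoms, and it carries no formal charge. Its centre is C2, which holds three groups: a doubly bonded nitrogen with one hydrogen on it, a hydroperoxy group attached through O1, and a vinyl group attached through C6. In the vinyl group, C6 bears one hydrogen and is doubly bonded to C4, the methylene end with its two hydrogens. O1 is joined to a second oxygen, and that oxygen ends in a hydrogen. At the saddle point the reacting atoms C2, C4, C6 and O1 form a ring of four atoms.

The product is an isomer of the reactant. In it, C2, C4 and C6 make up a three-membered carbon ring, and the hydroperoxy group stands on C6, beside its one hydrogen. C2 now bears two ring carbons and the doubly bonded nitrogen outside the ring, and C4 is a ring methylene.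

Counted from the minimum at the reactant end of the path: electronic energies, gas phase, geometries from B3LYP-D3(BJ)/def2-SVP throughout. 82.2 kcal/mol at M06-2X/def2-TZVP, 81.4 kcal/mol at ωB97M-V/def2-TZVP: this step's barrier moves by -0.8 kcal/mol between the two. The 125 steps of its class computed alike show -2.7 kcal/mol in the median for that change, eight of ten between -3.8 kcal/mol and -1.8 kcal/mol: this step lies over the upper end of that span. The barrier at M06-2X/def2-TZVP with the class's median added came within 1.1 kcal/mol of the barrier at ωB97M-V/def2-TZVP in eight of ten or more of these steps: allow for as much on a next step of the class. If nothing is added, this step's barrier at M06-2X/def2-TZVP is 0.8 kcal/mol off the one at ωB97M-V/def2-TZVP; with the median added the sum reads 79.5 kcal/mol and misses by 1.9 kcal/mol: outside the allowance; on this step the median added makes the miss larger, not smaller. The 125 steps counted include this step.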